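The question is how high the barrier of the step `[H]/N=[CH:9]\[C:2](=O)[NH2:6]>>O=[C:2]=[NH:6].N=[CH2:9]` stands and what its transition state looks like.

The forecaster could see the structures, the bonds that change, the level and the medium; it could see no number of the calculation. In the drawing, C2 carries the oxygen and N6 and is joined to C9, and C9 carries the imine nitrogen. C9-H6 forms, N6-H6 and C2-C9 break, and C2-N6 rises to a double bond. H6 therefore passes from N6 to C9, and the molecule splits into two pieces.

The forecaster reasoned that a hydrogen shift through a four-membered arrangement would suffer poor overlap between N6-H6 and the accepting carbon. The forecaster judged that neither the imine group on C9 nor the amide nitrogen lone pair could rescue such a shift. From this the forecaster inferred a figure for the barrier. The forecaster reasoned that separation of the fragments would be the main motion, so C2-C9 should be strongly stretched at the transition state. The forecaster pictured N6-H6 as elongated, with H6 in flight between N6 and C9. The forecaster concluded that an endothermic step with advanced carbon-carbon cleavage should have a late transition state.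

Now the calculation. The level is ωB97M-V/def2-TZVP//B3LYP-D3(BJ)/def2-SVP in the gas phase and the energies are given in electronic energy, unless something else is named; a barrier is counted from the minimum at the reactant end of the path. The split into the two products comes with a reaction energy of 14.3 kcal/mol in electronic energy between the minima at the two ends of the path at ωB97M-V/def2-TZVP//B3LYP-D3(BJ)/def2-SVP in the gas phase. The climb to the saddle point comes out as an 83.9 kcal/mol barrier in electronic energy above the minimum at the reactant end of the path at ωB97M-V/def2-TZVP//B3LYP-D3(BJ)/def2-SVP in the gas phase. The blind forecast of 70.0 kcal/mol for the barrier in electronic energy above the minimum at the reactant end of the path at ωB97M-V/def2-TZVP//B3LYP-D3(BJ)/def2-SVP in the gas phase was 13.9 kcal/mol too low.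

The geometry comes next, and the four-atom ring of H6, N6, C2 and C9 is the place to look. For the bond that H6 leaves, the path starts with N6-H6 measuring 1.01 Å at the reactant end of the path and reaches N6-H6 measuring 1.37 Å at the transition state. The forecast of 1.35 Å for N6-H6 was 0.02 Å too short, which counts as a hit. The bond between the two fragments starts with C2-C9 measuring 1.52 Å at the reactant end of the path and reaches C2-C9 measuring 1.90 Å at the transition state. The forecast of 2.05 Å for C2-C9 was 0.15 Å too long, which counts as a hit. On the receiving side the optimised structure has C9-H6 measuring 1.36 Å, and the path ends with C9-H6 measuring 1.11 Å at the product end of the path.

Lengths alone leave open how far each bond has come, and bond orders speak to that. The bond orders are of Wiberg's kind, in the IAO basis and the charges are IAO charges, at B3LYP-D3(BJ)/def2-SVP. The saddle point carries a bond order of 0.39 for C9-H6 at the transition state, a bond order of 0.34 for N6-H6 and a bond order of 0.43 for C2-C9. The bond that links the carbonyl carbon to its nitrogen stands at a bond order of 1.52 for C2-N6. The charge on the receiving carbon runs from C9 with a charge of 0.00 e at the reactant end of the path to C9 with a charge of -0.16 e at the transition state. The travelling hydrogen runs from H6 with a charge of 0.27 e at the reactant end of the path to H6 with a charge of 0.29 e at the transition state.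

The remaining matter is the position of the transition state on the path. Along the path the bonds change in one stage. C9-H6 has covered 42% of the way to its product bond order at the transition state. For the bonds that break, N6-H6 has covered 63% of the way to its product bond order, and C2-C9 has covered 54% of the way to its product bond order. On average the three forming and breaking bonds stand at 53% of their change in bond order. The blind forecast that the transition state would be late does not hold: this is a central transition state.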